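Which bonds change in the step `Fc1c(F)c(F)c([CH2:4][C:5]Cl)c(F)c1F>>Fc1c(F)c(F)c(/[CH:4]=[CH:5]/Cl)c(F)c1F`, and how does its barrier stand among the steps of its class?

H4-C5 has to be made and H4-C4 has to be broken. As drawn, from left to right, this step is a 1,2-shift of hydrogen in a singlet carbene.

The reactant `Fc1c(F)c(F)c([CH2:4][C:5]Cl)c(F)c1F` is built on a six-membered carbon ring. Five of the ring carbons each carry a fluorine atom and the sixth carries C4, so the ring is a pentafluorophenyl group. C4 is a methylene carbon: it bears the ring, two hydrogens, of which H4 is one, and a single bond to C5. C5 is the carbene carbon. As drawn it has two bonds, one to C4 and one to a chlorine atom, and it bears no hydrogen. The molecule carries no formal charge, and neither does any atom in it.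

H4 starts on C4 and ends on C5, so the atom that gives up the hydrogen and the atom that takes it are directly bonded neighbours. The chlorine stays on C5, and the ring stays on C4 along with its second hydrogen. The five carbon-fluorine bonds and the ring itself are untouched.

In the product `Fc1c(F)c(F)c(/[CH:4]=[CH:5]/Cl)c(F)c1F`, C4-C5 rises to a double bond. C4 now bears the ring and one hydrogen, and C5 bears the chlorine and the former H4. The double bond is drawn trans, with the ring and the chlorine across it from each other.

Counted from the reactant at its lowest located minimum: electronic energies, gas phase, geometries from B3LYP-D3(BJ)/def2-SVP throughout.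

The barrier of this step: 13.5 kcal/mol at B3LYP/def2-SVP; 15.0 kcal/mol at B3LYP-D3(BJ)/def2-SVP; the move, +1.5 kcal/mol.

That move has a median of +0.3 kcal/mol in its class (117 steps computed alike) and runs from 0.0 kcal/mol to +1.3 kcal/mol in eight of ten: this step lies over the upper end of that span.

The class's median move, +0.3 kcal/mol, is small: what counts on a next step of this class computed alike is the allowance: the barrier at B3LYP/def2-SVP with the median added came within 1.0 kcal/mol of the barrier at B3LYP-D3(BJ)/def2-SVP in eight of ten or more of these steps.

On this step itself 13.5 kcal/mol with the median added gives 13.8 kcal/mol, 1.2 kcal/mol from the 15.0 kcal/mol at B3LYP-D3(BJ)/def2-SVP: outside that allowance; without the median added the miss is 1.5 kcal/mol; this step is one of the 117 steps counted.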